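In `O=[N+]([O-])c1cccc([C:9]2=[CH:1][C@@H:5]3[CH:3]=[CH:6][C@H:2]2[CH2:8][CH2:4]3)c1>>O=[N+]([O-])c1cccc(-[c:9]2[cH:1][cH:5][cH:3][cH:6][cH:2]2)c1.[CH2:8]=[CH2:4]`, the carbons at the two breaking bonds are C5 and C2, each with one hydrogen, and C4 and C8, each a methylene carbon, while the one substituent on the carbon frame, a nitrophenyl group with its nitro group meta to the point of attachment, stands on C9, the direct neighbour of C2. The step drawn here, read from left to right, is a retro-Diels-Alder loss of an alkene from a bicyclooctadiene to an arene. The left side is a single molecule, a bicyclic diene in which C5 and C2 are the bridgeheads, linked by three bridges: C1 and C9, joined by a double bond; C3 and C6, joined by a double bond; and the saturated pair C4 and C8. The right side holds two molecules. One is a nitrobiphenyl, whose new benzene ring consists of C9, C1, C5, C3, C6 and C2, with the nitrophenyl ring bonded to C9. The other is ethene, made of C8 and C4. Two bonds break: C5-C4 and C2-C8. No pair of atoms unbonded on the left is bonded on the right. C8-C4, a single bond on the left, rises to a double bond. C5-C1, C5-C3, C9-C2 and C2-C6, single bonds on the left, gain double-bond character in the new ring, where C1-C9 and C6-C3, drawn double on the left, are ring bonds of the arene. C5 and C2 are drawn as stereocentres on the left, and the right side has none. The geometries come from B3LYP-D3(BJ)/def2-SVP and stay the same at both levels; by reaction energy is meant the difference between the separate, relaxed molecules of the two sides; the energies are electronic, in the gas phase. At B3LYP-D3(BJ)/def2-SVP this step's reaction energy is -1.4 kcal/mol; at ωB97M-V/def2-TZVP it is 1.8 kcal/mol, a shift of +3.2 kcal/mol; so the reaction energy changes sign with the level. Over 149 counted steps of this class, shifts run from +2.4 kcal/mol to +5.3 kcal/mol in eight cases of ten, with a median of +3.6 kcal/mol; this step, one of those counted, lies inside that span. On a further step of the class, add 3.6 kcal/mol to the value at B3LYP-D3(BJ)/def2-SVP, and the result estimates that step's reaction energy at ωB97M-V/def2-TZVP, with a margin of 1.7 kcal/mol, that span's farthest reach from its median; it is the shift's spread that the margin measures: how near either level comes to the true value is another matter. For this step the rule yields -1.4 kcal/mol plus 3.6 kcal/mol, that is 2.2 kcal/mol; the value computed at ωB97M-V/def2-TZVP is 1.8 kcal/mol; the difference, 0.4 kcal/mol, is inside the margin.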